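Start at the reactant end of the path, before any bond has started to change. Two molecules stand there, `O=[C:3]=[C:7](F)F` and `CC[C:2]#[C:9]C`, and the step as drawn reads `O=[C:3]=[C:7](F)F.CC[C:2]#[C:9]C>>CC[C:2]1=[C:9](C)[C:7](F)(F)[C:3]1=O`. As drawn, from left to right, this step is a [2+2] cycloaddition of a ketene with an alkyne to a cyclobutenone.

In `O=[C:3]=[C:7](F)F`, C3 carries the oxygen and is doubly bonded to C7, and C7 carries two fluorine atoms. In `C[C:9]#[C:2]CC`, C2 and C9 are joined by a triple bond; C2 carries the ethyl group and C9 the methyl group. The two carbons of the alkyne carry different groups, and the drawing fixes which carbon meets which. Two bonds form in this step, C7-C9 and C3-C2. No bond breaks outright in the drawing.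

The product as drawn holds a four-membered ring. Its atoms are C2, C9, C7 and C3. There C7-C3 is drawn as a single bond and C2-C9 as a double bond. C3 still carries its oxygen, C7 both fluorine atoms, C9 the methyl group and C2 the ethyl group.

The path itself belongs to the calculation. Here the level is B3LYP-D3(BJ)/def2-SVP in the gas phase, energies are told in electronic energy and a barrier is measured from the complex of the two partners, save where something else is named. Alongside that, the bond orders are of Wiberg's kind, in the IAO basis and the charges are IAO charges.

Where on the path does the transition state lie? The transition state comes at 17% of the stretch of the path in which the bonds change. The pairs to look at there are C7 with C9 and C3 with C2: 17% into the stretch of the path in which the bonds change, the electronic energy at B3LYP-D3(BJ)/def2-SVP in the gas phase stands at 5.0 kcal/mol above the complex of the two partners; C7-C9 is 2.76 Å long (bond order 0.07), C3-C2 is 1.93 Å long (0.36).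

How high does that saddle point stand? The calculation gives a 5.0 kcal/mol barrier in electronic energy above the complex of the two partners at B3LYP-D3(BJ)/def2-SVP in the gas phase, beside a 6.8 kcal/mol barrier in electronic energy above the complex of the two partners at ωB97M-V/def2-TZVP//B3LYP-D3(BJ)/def2-SVP in the gas phase.

How far have the two forming bonds come at that saddle point? At the transition state the two forming bonds stand, on average, at 21% of their change in bond order; under 40% counts as early and over 60% as late, so it is early; the per cent of the stretch measures something else, the place on the way.

Which of the two new bonds has come further there? At the transition state, C7-C9 is less advanced than C3-C2.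

Do C7-C9 and C3-C2 change together, or one after the other? Along the path C7-C9 lags behind C3-C2. At what place in the stretch does each reach half of its change? C3-C2 reaches half of its change at 22% of the stretch of the path in which the bonds change, and C7-C9 reaches half of its change at 67% of that stretch. The path runs in one stage.

Take C7 and C9 again, and C3 and C2 with them: 75% into the stretch of the path in which the bonds change, the electronic energy at B3LYP-D3(BJ)/def2-SVP in the gas phase stands at 11.3 kcal/mol below the complex of the two partners; C7-C9 is 2.07 Å long (bond order 0.61), C3-C2 is 1.51 Å long (0.91). The path goes on beyond the point at 75% of that stretch: the energy there is still 57.7 kcal/mol above the minimum at the product end of the path. The calculation finds a reaction energy of -69.0 kcal/mol in electronic energy between the minima at the two ends of the path at B3LYP-D3(BJ)/def2-SVP in the gas phase.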